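`COC/[CH:8]=[CH:6]\[CH2:2][O:3][C:5](C(F)(F)F)=[NH:1]`

N1-C8 has to form and O3-C2 has to break, in the step `COC/[CH:8]=[CH:6]\[CH2:2][O:3][C:5](C(F)(F)F)=[NH:1]>>COC[C@H:8]([CH:6]=[CH2:2])[NH:1][C:5](C(F)(F)F)=[O:3]`. I read the rest off the two sides. On the left, C2 carries O3, O3 is bonded to C5, and C5 carries the trifluoromethyl group and the double bond to N1. C6 joins C2 to C8, and C6-C8 is drawn double. On the right, N1 is bonded to C8. C5-O3 rises to a double bond and N1-C5 drops to a single bond. C2-C6 rises to a double bond and C6-C8 drops to a single bond. The methoxymethyl group stays on C8 and the trifluoromethyl group stays on C5.

The step drawn here, read from left to right, is a [3,3]-sigmatropic rearrangement of an allylic imidate to an amide (the Overman type).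

I list the atoms that take part: N1, C5, O3, C2, C6, C8. At the saddle point they form a ring of six atoms, and the calculation has that ring as a chair.

Now the energy. The saddle point and the minima on both sides were optimised at B3LYP-D3(BJ)/def2-SVP, and every other level here is a single point on those structures. I have three questions. How high is the barrier at the geometry's own level? What do the other levels give for this same saddle point? How far does each of them stand from the geometry's own level?

The level is B3LYP-D3(BJ)/def2-SVP in the gas phase, the energies are given in electronic energy and a barrier is counted from the reactant at its lowest located minimum, unless something else is named. I start with the geometry's own level, which gives a barrier that comes to 29.0 kcal/mol above the reactant at its lowest located minimum, in electronic energy at B3LYP-D3(BJ)/def2-SVP in the gas phase. I keep the structures and take the single points one by one. Next comes a barrier that comes to 33.1 kcal/mol above the reactant at its lowest located minimum, in electronic energy at PBE0-D3(BJ)/def2-SVP//B3LYP-D3(BJ)/def2-SVP in the gas phase. The same functional with another basis set yields a barrier that comes to 34.1 kcal/mol above the reactant at its lowest located minimum, in electronic energy at PBE0-D3(BJ)/def2-TZVP//B3LYP-D3(BJ)/def2-SVP in the gas phase. The remaining single point delivers a barrier that comes to 35.6 kcal/mol above the reactant at its lowest located minimum, in electronic energy at M06-2X/6-311+G(d,p)//B3LYP-D3(BJ)/def2-SVP in the gas phase.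

I turn to the two ends of the step. What separates the product from the reactant? The geometry's own level puts down a reaction energy of -20.2 kcal/mol between the reactant and the product, each at its lowest located minimum, in electronic energy at B3LYP-D3(BJ)/def2-SVP in the gas phase. Then I have a reaction energy of -20.8 kcal/mol between the reactant and the product, each at its lowest located minimum, in electronic energy at PBE0-D3(BJ)/def2-SVP//B3LYP-D3(BJ)/def2-SVP in the gas phase. The other basis set brings a reaction energy of -18.9 kcal/mol between the reactant and the product, each at its lowest located minimum, in electronic energy at PBE0-D3(BJ)/def2-TZVP//B3LYP-D3(BJ)/def2-SVP in the gas phase. The remaining single point returns a reaction energy of -17.7 kcal/mol between the reactant and the product, each at its lowest located minimum, in electronic energy at M06-2X/6-311+G(d,p)//B3LYP-D3(BJ)/def2-SVP in the gas phase.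

That leaves my third question, and I take the barriers in the same order. For the first single point, set against B3LYP-D3(BJ)/def2-SVP, PBE0-D3(BJ)/def2-SVP//B3LYP-D3(BJ)/def2-SVP raises the barrier, counted from the reactant at its lowest located minimum, by 4.1 kcal/mol; both barriers are in electronic energy in the gas phase. For the second, set against B3LYP-D3(BJ)/def2-SVP, PBE0-D3(BJ)/def2-TZVP//B3LYP-D3(BJ)/def2-SVP raises the barrier, counted from the reactant at its lowest located minimum, by 5.1 kcal/mol; both barriers are in electronic energy in the gas phase. For the third, set against B3LYP-D3(BJ)/def2-SVP, M06-2X/6-311+G(d,p)//B3LYP-D3(BJ)/def2-SVP raises the barrier, counted from the reactant at its lowest located minimum, by 6.6 kcal/mol; both barriers are in electronic energy in the gas phase.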